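`[CH:5]#[N+:1][CH2-:6].CS(=O)(=O)/[CH:3]=[CH:8]/C>>CS(=O)(=O)[C@@H:3]1[CH2:6][N:1]=[CH:5][C@H:8]1C`

`[CH:5]#[N+:1][CH2-:6].C/[CH:8]=[CH:3]/C>>C[C@@H:8]1[CH:5]=[N:1][CH2:6][C@H:3]1C`

The two reactions shown share their class: either one, taken from left to right as drawn, is a 1,3-dipolar cycloaddition of a nitrile ylide to an alkene.

Both members start from one nitrile ylide, a chain of C5, N1 and C6 in which N1 bears a triple bond to C5 and a formal positive charge, and C6 a formal negative charge. Its partner on the left-hand side is an alkene with a double bond between C8 and C3 and a methyl group on C8. On the right-hand side of each reaction stands a single molecule, a five-membered ring of C3, C6, N1, C5 and C8. Two bonds form, C5-C8 and C6-C3, and neither exists on the left-hand side. C8-C3 drops to a single bond, the triple bond at N1 appears as a double bond in the ring, and the formal charges are gone. No bond is lost outright. The one group changed is the substituent on C3: a methylsulfonyl group in the methylsulfonyl member, a methyl group in the methyl member. It sits directly on an atom whose bonds change, on both sides: on the alkene carbon C3 on the left, and on the ring carbon C3, bonded to C6 and C8, on the right.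

Either member's reaction energy is a difference between the separate, relaxed molecules of the two sides: right-hand side less left-hand side; lower means further towards the negative; at 1.0 kcal/mol or less apart, two reaction energies are too close to call; the four reaction energies are electronic energies, computed for the gas phase; reactants and products keep the structures optimised at B3LYP-D3(BJ)/def2-SVP, at whichever level their energy is computed.

The methylsulfonyl member's reaction energy at B3LYP/def2-SVP amounts to -65.8 kcal/mol, the methyl member's to -62.5 kcal/mol; the two differ by 3.3 kcal/mol, with the methylsulfonyl member the lower.

For the reaction energy at B3LYP-D3(BJ)/def2-SVP the calculation returns -73.7 kcal/mol for the methylsulfonyl member and -68.7 kcal/mol for the methyl member; the methylsulfonyl member's reaction energy is the lower of the two, by 5.0 kcal/mol.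

The difference, the methyl member's reaction energy less the methylsulfonyl member's, is what a formal exchange would cost or give: the methyl member's reaction forwards together with the methylsulfonyl member's backwards.

Between B3LYP/def2-SVP and B3LYP-D3(BJ)/def2-SVP the shifts in reaction energy are -7.9 kcal/mol for the methylsulfonyl member, -6.2 kcal/mol for the methyl member; that takes the difference from +3.3 kcal/mol to +5.0 kcal/mol: a change of 1.7 kcal/mol.

Within the class (328 counted pairs from 315 reactions), the median shift of a reaction energy is 7.4 kcal/mol in size, the median change of a difference 0.7 kcal/mol; eight in ten differences change by 1.3 kcal/mol or less; a lower member is named at B3LYP/def2-SVP in 192 pairs; at B3LYP-D3(BJ)/def2-SVP that member stays lower in 170, gives way in 2, and the call is too close in 20; this pair was itself counted for the class.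

For a pair of the class that was not counted, take the difference as it stands at B3LYP/def2-SVP and use that value at B3LYP-D3(BJ)/def2-SVP: eight pairs out of ten stay within 1.3 kcal/mol; the lower member stays the lower in 170 of 192 pairs that can be ranked; a difference changes by 0.7 kcal/mol in the median, a reaction energy on its own shifts by 7.4 kcal/mol: at least twice as much; the counts compare one setting with the other and give no verdict on either level.

This pair: a change of 1.7 kcal/mol in the difference, outside the 1.3 kcal/mol that covers eight pairs in ten; and the methylsulfonyl member keeps the lower reaction energy from B3LYP/def2-SVP to B3LYP-D3(BJ)/def2-SVP.

How often such an estimate holds was counted on some computed cases of the class; for further cases it may hold less often.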